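What barrier does the step `c1(nc2C[N:4](CCc2o1)C1CCCCC1)-c1ncccc1.C[CH2:8][Br:1]>>C[CH2:8][N@@+:4]1(C2CCCCC2)CCc2oc(-c3ccccn3)nc2C1.[Br-:1]` have, and what do its two changing bonds look like at the transition state? The forecaster saw the structures, the bonds that change, the level, the medium and the question, and it saw no number of the calculation. The change drawn is a substitution of halide by a tertiary amine. The substrate carries N4 in a ring fused to an oxazole, with a cyclohexyl group on N4 and a pyridine ring on the oxazole. In the bromoethane, C8 bears Br1 and a methyl group. N4-C8 forms and C8-Br1 breaks. The products are a cation with its formal positive charge on N4 and a bromide anion.

The forecaster reasoned that the charges separating at the transition state would be paid for almost entirely by their mutual attraction. It judged the main penalty to come from the cyclohexyl group and the ring around N4 meeting the methyl group on C8. The forecaster expected these groups to add to the barrier compared with a simple methylation. It expected them to keep the forming N4-C8 bond somewhat longer than in an unhindered amine. The forecaster argued that the pyridine and oxazole rings should partly offset this by stabilising the developing charge, and that bromide should be a good leaving group. C8-Br1 should be stretched beyond its normal length at the saddle point. N4-C8 should be fairly advanced there and should remain longer than the finished bond.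

Both geometries and energies were taken from a neural network potential, OrbMol v2. In what comes now, values are gas-phase free energy (298 K and 1 atm, low modes treated after Grimme), measured from the complex of the two partners, save where noted.

The calculation gives the step a 33.7 kcal/mol barrier. The blind forecast of 26.0 kcal/mol for the barrier ended up 7.7 kcal/mol too low. A single initial conformer underlies the barrier.

For the bond to bromine, the calculated structures have C8-Br1 at 1.95 Å at the reactant end of the path and a C8-Br1 distance of 2.57 Å in the transition structure. The guess of 2.55 Å for C8-Br1 proved 0.02 Å too short. Wiberg bond orders and charges stem from GFN2-xTB. The saddle point shows C8-Br1 with a bond order of 0.49 at the saddle point. Around C8, the computed structure has N4-C8-Br1 at 162° at the saddle point. On the charge, the substrate has given up charge at the transition state, and the bromoethane has taken up charge at the transition state.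

The bond to nitrogen comes next. The product has N4-C8 at 1.53 Å at the path's product end. The computed saddle point shows N4-C8 with a bond order of 0.38 in the transition structure and an N4-C8 distance of 1.98 Å at the transition state. The forecast of 2.08 Å for N4-C8 proved 0.10 Å too long. The potential imitates ωB97M-V/def2-TZVPD.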